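`CC[S:5]([CH2:2][CH3:1])=[N:7]C(=O)c1cccc(C#N)c1`

Notes to self on one step. S5 bears two ethyl groups and is drawn with a double bond to N7; N7 bears a carbonyl group, and the carbonyl carbon sits on a benzene ring with a cyano group meta to it. The step as drawn: `CC[S:5]([CH2:2][CH3:1])=[N:7]C(=O)c1cccc(C#N)c1>>[CH2:1]=[CH2:2].CC[S:5][NH:7]C(=O)c1cccc(C#N)c1`. The left side is one molecule, `CCS(CC)=NC(=O)c1cccc(C#N)c1`; the right side is two, ethene `C=C` and the sulfenamide `CCSNC(=O)c1cccc(C#N)c1`.

The step drawn here, read from left to right, is a syn elimination of a sulfilimine over five centres, the nitrogen taking the beta hydrogen, giving an alkene and a sulfenamide.

Of the two ethyl groups on S5, only one carries labels: C2 is its methylene carbon, bonded to S5, and C1 is its methyl carbon, which holds H1 and two further hydrogens. C1 is one atom removed from S5, which makes H1 the beta hydrogen. On the product side one bond is new, H1-N7. Two bonds are gone, H1-C1 and C2-S5. C1-C2 is drawn single in the reactant and rises to a double bond, and those two carbons make up the ethene. Each of C1 and C2 ends with two hydrogens. The sulfur-nitrogen bond is drawn double on the left and single on the right. N7 has no hydrogen in the reactant, and in the sulfenamide H1 is its only hydrogen. No atom on either side carries a formal charge.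

The geometries, the harmonic frequencies and the energies all come from one level, B3LYP-D3(BJ)/def2-SVP in the gas phase; the class is one in which one molecule becomes two; both reaction energies are taken between the separate, relaxed molecules of the two sides, the reactant side's energy being taken off the product side's; free energies are for ideal gases at 298.15 K, each species at 1 atm; the entropy term of a correction is minus that temperature times the change of entropy, so a loss of entropy gives it a plus sign. In electronic energy the reaction energy is 4.3 kcal/mol, in free energy -9.5 kcal/mol: this step's correction comes to -13.8 kcal/mol. By itself the entropy term is -11.8 kcal/mol: each of the two products has translation and rotation of its own, where the one reactant had a single share; beside the entropy term stands -2.0 kcal/mol of zero-point energy and thermal enthalpy. Leaving the class aside and counting all 8,900 computed steps in which one molecule becomes two, none larger than 27 non-hydrogen atoms, the middle one of the corrections is -15.2 kcal/mol; four in five stay between -17.1 kcal/mol and -13.4 kcal/mol; for a similar step of a class not counted here the rule by the count of molecules says: take 15.2 kcal/mol off its electronic reaction energy; margin 1.9 kcal/mol. That margin comes from the steps counted, most of which lose a small molecule, and does not hold for every class: many steps that split a molecule take off about 18 kcal/mol. -13.7 kcal/mol is the median correction of 95 counted steps of this one class; four in five of them lie from -15.0 kcal/mol to -13.3 kcal/mol; the step told here stands inside that range. On a further step of the class the estimate of the reaction energy in free energy is its electronic reaction energy less 13.7 kcal/mol, with a margin of 1.3 kcal/mol (how far that range reaches from its median: at least four in five of the counted steps stay within that margin); neither margin says how accurate a reaction energy is at this level: each measures the spread of the correction. Here the rule by the count of molecules yields -10.9 kcal/mol and the calculation -9.5 kcal/mol: a gap of 1.4 kcal/mol, inside that rule's margin of 1.9 kcal/mol. The class's rule yields 4.3 kcal/mol less 13.7 kcal/mol, that is -9.4 kcal/mol, and leaves 0.1 kcal/mol to the computed -9.5 kcal/mol: inside the class's margin of 1.3 kcal/mol; here the class's rule comes nearer.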